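`CC(=O)OC[C:9](=[C:7]=[O:3])[C:4](C)=[O:1].[CH2:2]=[O:5]>>CC(=O)OC[C:9]1=[C:4](C)[O:1][CH2:2][O:5][C:7]1=[O:3]`

`CC(=O)OC[C:9](=[C:7]=[O:3])[C:4](C)=[O:1].C[CH:2]=[O:5]>>CC(=O)OC[C:9]1=[C:4](C)[O:1][C@@H:2](C)[O:5][C:7]1=[O:3]`

The pair shown is made of two reactions of a single class: from left to right as drawn, a [4+2] cycloaddition of an alpha-oxoketene with a carbonyl compound to a 1,3-dioxin-4-one each time.

The hydrogen member and the methyl member have the same alpha-oxoketene on the left-hand side. In it, C9 carries an acetoxymethyl group, the ketene carbon C7, which is double-bonded to O3, and the acetyl carbon C4, which is double-bonded to O1. Beside it stands a carbonyl compound with the double bond C2-O5: formaldehyde in the hydrogen member and acetaldehyde in the methyl member. The right-hand side of each member is one molecule, with a six-membered ring that runs C9, C4, O1, C2, O5, C7 and back to C9. The same changes apply to both members. Two bonds form that the left-hand side lacks: O1-C2 and C7-O5. O1-C4 drops to a single bond, as do C9-C7 and C2-O5, and C4-C9 rises to a double bond. No bonded pair of atoms on the left-hand side is separated on the right-hand side. The one group that is changed is the group on C2: a hydrogen in the hydrogen member, a methyl group in the methyl member. On the left-hand side it sits directly on the carbonyl carbon C2, an atom of C2-O5. On the right-hand side it sits on the same atom, now the ring carbon between O1 and O5, directly on an atom of the new bond O1-C2.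

The structures of reactants and products were optimised once, in the gas phase, and both media use them; either member's reaction energy is a difference between the separate, relaxed molecules of the two sides: right-hand side less left-hand side; reaction energies are ranked with their signs, the more negative being the lower, and not ranked at 1.0 kcal/mol or less apart; the level B3LYP-D3(BJ)/def2-SVP and electronic energy are common to the four reaction energies. For the reaction energy in the gas phase the calculation returns -36.4 kcal/mol for the hydrogen member and -34.1 kcal/mol for the methyl member; the two differ by 2.3 kcal/mol, with the hydrogen member the lower. In a conductor-like polarizable continuum model of toluene the reaction energy of the hydrogen member is -35.7 kcal/mol and that of the methyl member -32.9 kcal/mol; the hydrogen member's reaction energy is the lower of the two, by 2.8 kcal/mol. Subtracting the hydrogen member's reaction energy from the methyl member's gives the energy of a formal exchange: the methyl member's reaction forwards, the hydrogen member's backwards. The step from the gas phase to the conductor-like model of toluene changes the reaction energy of the hydrogen member by +0.7 kcal/mol and that of the methyl member by +1.2 kcal/mol: the difference goes from +2.3 kcal/mol to +2.8 kcal/mol, a change of 0.5 kcal/mol. From 468 reactions of this class 824 pairs were formed and counted: the median sizes are 0.9 kcal/mol for the shift of a reaction energy and 0.3 kcal/mol for the change of a difference; in eight pairs out of ten the change stays at 0.6 kcal/mol or less; of 551 pairs with a lower member in the gas phase, that member is still the lower in the conductor-like model of toluene in 524, the other one in none, and the call is too close in 27; this pair is part of that count. Looking ahead to the next pair of this class, take the difference as it stands in the gas phase and use that value in the conductor-like model of toluene: eight pairs out of ten stay within 0.6 kcal/mol; in 524 of the 551 ranked pairs the lower member stays the same; for a single reaction energy the median shift is 0.9 kcal/mol, two times the difference's 0.3 kcal/mol or more; agreement between the two settings is counted; the accuracy of the continuum model is a separate matter. The rule, applied to this pair, misses by 0.5 kcal/mol, within the 0.6 kcal/mol allowed; and the hydrogen member keeps the lower reaction energy from the gas phase to the conductor-like model of toluene.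

How often such an estimate holds was counted on some computed cases of the class; for further cases it may hold less often.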